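`S(=O)(=O)(c1c[c:5]([c:4]([cH:6]c1)-[c:2]1[cH:7]c(-c2cnnc3c2ncn3CC)cc[c:8]1[F:9])[Cl:1])CC`

Start with the bond C2-C4, which joins a benzene ring carrying fluorine to a benzene ring carrying chlorine; this is the part of the molecule that moves. Here is the whole structure, with an ethylsulfonyl group on the chlorine ring and a fused bicyclic group on the fluorine ring: `S(=O)(=O)(c1c[c:5]([c:4]([cH:6]c1)-[c:2]1[cH:7]c(-c2cnnc3c2ncn3CC)cc[c:8]1[F:9])[Cl:1])CC`.

No bond forms or breaks: this is a rotation around the bond linking two aromatic rings, through the flat form. What do you find beside the moving bond? Next to the axis, C7 bears a hydrogen, C8 bears a fluorine, C6 bears a hydrogen and C5 bears a chlorine. The source of energies and geometries is OrbMol v2 (a neural network potential). Which atoms meet on this path? Going through the plane brings C8 past C6 and C7 past C5.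

The forecaster saw that this path set chlorine against H7 and fluorine against H6, and so avoided the far worse meeting of halogen with halogen. The chlorine contact seemed likely to dominate, as chlorine is large and its bond is long, while fluorine looked set to add only a modest penalty and perhaps a slight electrostatic benefit. Conjugation across the bond appeared to recover little in the flat form, as both rings were electron-poor. The ethylsulfonyl and fused bicyclic groups looked remote and electronically weak in their effect, although the heteroaryl group beside C7 seemed to stiffen H7 slightly against bending away. The forecaster pictured imperfectly planar rings, a stretched central bond and splayed angles relieving some strain, then added a chlorine term and a fluorine term to reach a barrier. For the start, the forecaster reasoned that the halogens on opposite rings twisted the rings strongly, yet stopped short of perpendicular, as some conjugation survived.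

What did the calculation find? The twist about C2-C4 goes from about 60° in the form it leaves to 0° at the transition state and to about 60° in the form it reaches. The torsion angle C8-C2-C4-C5 is 180° at the saddle. How did the forecast of the starting shape fare? The forecast of 58° for the twist at the start was about 2° too narrow.

What happens at the contacts? Where C8 passes C6, F9···H6 closes to 1.90 Å at the transition state. Where C7 passes C5, the nearest approach is H7···Cl1 at 2.22 Å. And at the moving bond? C2-C4 reads 1.51 Å at the saddle point, against 1.49 Å in the form it leaves and 1.48 Å in the form it reaches. The potential imitates ωB97M-V/def2-TZVPD. What about the angle beside it? The angle C2-C4-C5 is 122° in the form it leaves, 127° in the transition state and 122° in the form it reaches.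

The measure is gas-phase electronic energy, from the first minimum, save where noted. What does the passage cost you? The path has a barrier of 11.7 kcal/mol in electronic energy. The path was traced from a single initial conformer. How did the forecast of that cost fare? The forecast of 7.5 kcal/mol for the barrier in electronic energy proved 4.2 kcal/mol too low. On the free energy scale, you read a free energy barrier of 12.7 kcal/mol at 298 K (low modes after Grimme). Where do the ends lie? End minus start comes to 0.4 kcal/mol in electronic energy, and the two count as level. The free energy of the step at 298 K comes to 0.4 kcal/mol. What remains outside this account? The passage with C8 facing C5 was not computed.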